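In `C[c:4]1[n:3][n:8][cH:11][n:2][n:10]1` the ring carbon C4 carries a methyl group and the ring carbon C11 carries a hydrogen, while four nitrogen atoms fill the other ring positions. In `C/[CH:5]=[CH:7]/[N+](=O)[O-]` the alkene carbon C5 carries a methyl group and the alkene carbon C7 carries the nitro group. The step is drawn as `C[c:4]1[n:3][n:8][cH:11][n:2][n:10]1.C/[CH:5]=[CH:7]/[N+](=O)[O-]>>C[C@@:4]12[N:3]=[N:8][C@@H:11]([N:2]=[N:10]1)[C@@H:5](C)[C@@H:7]2[N+](=O)[O-]`.

The step drawn here, read from left to right, is a Diels-Alder reaction of an azine with an alkene.

Which bonds change? C4-C7 and C11-C5 are the two new bonds, and C7-C5 drops to a single bond. The product is bicyclic, with N3-N8 and N10-N2 drawn as double bonds.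

How hard should this be? The forecaster reasoned that the ring was a strongly electron-poor four-atom component. It reasoned that the nitro group would pull electron density out of the alkene and make the frontier-orbital match poor. The methyl group on C5 was expected to help a little, and the methyl group on C4 was expected to deactivate the ring mildly. The barrier should then be distinctly higher than for a simple or electron-rich alkene.

What should the step release? The forecaster reasoned that two new carbon-carbon sigma bonds would replace the alkene pi bond and the small delocalization energy of the ring. It expected a net release of energy, with those losses offsetting much of the gain from the new sigma bonds.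

How high is the barrier in the calculation? Unless something else is named, an energy here is an electronic energy at ωB97M-V/def2-TZVP on geometries from B3LYP-D3(BJ)/def2-SVP in the gas phase, and a barrier is counted from the separated molecules. The saddle point stands at a barrier of 17.3 kcal/mol in electronic energy above the separated molecules at ωB97M-V/def2-TZVP//B3LYP-D3(BJ)/def2-SVP in the gas phase. The blind forecast of 29.0 kcal/mol for the barrier in electronic energy above the separated molecules at ωB97M-V/def2-TZVP//B3LYP-D3(BJ)/def2-SVP in the gas phase was 11.7 kcal/mol too high.

Does that number depend on the kind of energy? Zero-point energy is the vibrational energy that a molecule keeps even in its lowest vibrational state. With that term included, the same saddle point has a barrier of 19.2 kcal/mol in electronic energy with zero-point energy above the separated molecules at ωB97M-V/def2-TZVP//B3LYP-D3(BJ)/def2-SVP in the gas phase. Enthalpy brings a barrier of 18.1 kcal/mol in enthalpy above the separated molecules at ωB97M-V/def2-TZVP//B3LYP-D3(BJ)/def2-SVP in the gas phase. The next kind of energy gives a barrier of 34.6 kcal/mol in free energy (harmonic, 1 atm) above the separated molecules at ωB97M-V/def2-TZVP//B3LYP-D3(BJ)/def2-SVP in the gas phase. Treating the low modes differently gives a barrier of 34.1 kcal/mol in free energy (low modes after Grimme, 1 atm) above the separated molecules at ωB97M-V/def2-TZVP//B3LYP-D3(BJ)/def2-SVP in the gas phase. A change of standard state yields a barrier of 32.7 kcal/mol in free energy (harmonic, 1 M) above the separated molecules at ωB97M-V/def2-TZVP//B3LYP-D3(BJ)/def2-SVP in the gas phase. Both changes at once yield a barrier of 32.2 kcal/mol in free energy (low modes after Grimme, 1 M) above the separated molecules at ωB97M-V/def2-TZVP//B3LYP-D3(BJ)/def2-SVP in the gas phase.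

Does it depend on the level of theory, with the structures kept as they are? The barrier in electronic energy above the separated molecules in the gas phase, always with the saddle point and the minima on both sides as optimised at B3LYP-D3(BJ)/def2-SVP, comes to 12.7 kcal/mol at B3LYP-D3(BJ)/def2-SVP, 23.6 kcal/mol at B3LYP/6-31G(d), 17.8 kcal/mol at B3LYP-D3(BJ)/def2-TZVP, 15.9 kcal/mol at ωB97X-D/def2-SVP and 17.3 kcal/mol at ωB97M-V/def2-TZVP. Three comparisons start from the level of the geometries. Set against B3LYP-D3(BJ)/def2-SVP, B3LYP/6-31G(d)//B3LYP-D3(BJ)/def2-SVP raises the barrier, counted from the separated molecules, by 10.9 kcal/mol, both in electronic energy in the gas phase. Then, set against B3LYP-D3(BJ)/def2-SVP, B3LYP-D3(BJ)/def2-TZVP//B3LYP-D3(BJ)/def2-SVP raises the barrier, counted from the separated molecules, by 5.0 kcal/mol, both in electronic energy in the gas phase. Finally, set against B3LYP-D3(BJ)/def2-SVP, ωB97X-D/def2-SVP//B3LYP-D3(BJ)/def2-SVP raises the barrier, counted from the separated molecules, by 3.1 kcal/mol, both in electronic energy in the gas phase.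

Where does the step lead? The path ends with a -16.3 kcal/mol reaction energy in electronic energy between the minima at the two ends of the path at ωB97M-V/def2-TZVP//B3LYP-D3(BJ)/def2-SVP in the gas phase. The path also shows a -10.4 kcal/mol reaction energy in electronic energy between the minima at the two ends of the path at B3LYP-D3(BJ)/def2-SVP in the gas phase. The step has a -21.5 kcal/mol reaction energy in electronic energy between the separate, relaxed molecules of the two sides at ωB97M-V/def2-TZVP//B3LYP-D3(BJ)/def2-SVP in the gas phase. The blind forecast of -18.0 kcal/mol for the reaction energy in electronic energy between the separate, relaxed molecules of the two sides at ωB97M-V/def2-TZVP//B3LYP-D3(BJ)/def2-SVP in the gas phase was 3.5 kcal/mol too high.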